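What does this sulfinate do in the step, and how far does its barrier move between the two kinds of calculation?

Start with the groups at the reacting atoms, as drawn in `C[C:1](=[CH2:3])[CH2:6][O:5][S@:9](=O)c1ccc([N+](=O)[O-])cc1>>C[C:1]([CH2:3][S:9](=O)(c1ccc([N+](=O)[O-])cc1)=[O:5])=[CH2:6]`: a methyl group on C1, a terminal methylene carbon C3 next to it, and on S9 an oxo oxygen and a nitrophenyl ring. The step drawn here, read from left to right, is a [2,3] rearrangement of an allyl sulfinate to an allyl sulfone.

In the reactant, C1 is the inner carbon of the alkene. It holds a double bond to C3, a single bond to the methylene carbon C6, and the methyl group. The chain runs on from C6 through O5 to S9. S9 carries three groups as drawn, O5, the oxo oxygen and the aryl ring, and it is drawn with a defined configuration. The nitro group stands on the ring carbon opposite the one bonded to sulfur.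

C3-S9 is the new bond, between the alkene end and the sulfur. C6-O5 breaks, and C6 becomes the new methylene end of the alkene: C1-C6 rises to a double bond and C3-C1 drops to a single bond. O5-S9 rises to a double bond, and S9 now bears C3, the aryl ring and two doubly bonded oxygens, with no configuration drawn. At the saddle point, the reacting atoms C1, C3, C6, O5 and S9 form a ring of five atoms.

Geometries from B3LYP-D3(BJ)/def2-SVP; on them electronic energies in the gas phase, barriers from the reactant at its lowest located minimum. At B3LYP/def2-SVP this step's barrier is 34.9 kcal/mol, at B3LYP-D3(BJ)/def2-SVP 36.0 kcal/mol: a move by +1.1 kcal/mol. Its class, 98 steps computed alike, has a median of -1.2 kcal/mol for that change, with eight of ten from -2.2 kcal/mol to +0.3 kcal/mol: this step lies over the upper end of that span. The median move of the class, -1.2 kcal/mol, falls short of the allowance in size, so the allowance weighs more; for a next step computed alike, put the B3LYP-D3(BJ)/def2-SVP barrier at the B3LYP/def2-SVP barrier plus the class's median, allowance 1.5 kcal/mol: eight of ten or more of the steps counted came within the allowance. The bare distance between this step's two barriers is 1.1 kcal/mol; adding the median gives 33.7 kcal/mol and leaves 2.3 kcal/mol: outside the allowance; here the barrier at B3LYP/def2-SVP taken as it is lies nearer than the sum. This step does not belong to the 98 steps counted.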